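The bonds to be made and broken are read from the labels of `CO[B:4](OC)[CH2:7][C:3](c1cccc(Cl)c1)=[O:9]>>CO[B:4](OC)[O:9][C:3](c1cccc(Cl)c1)=[CH2:7]`: B4-O9 is made and B4-C7 is broken. The step drawn here, read from left to right, is a 1,3-shift of boron from carbon to oxygen in an alpha-boryl ketone. The reactant, `CO[B:4]([CH2:7][C:3](=[O:9])c1cccc(Cl)c1)OC`, is a neutral ketone with a dimethoxyboryl group on its alpha carbon, and its drawn structure carries no formal charge. The four reacting atoms lie along an open chain, in the sequence B4, C7, C3, O9. B4 stands at one end of this chain and is three-coordinate: it bears two methoxy groups and C7. C7 is a methylene carbon with two hydrogens, and it links B4 to the carbonyl carbon C3. C3 bears O9 through a double bond, C7 through a single bond, and an aryl ring. That ring is a phenyl ring with a chlorine atom meta to C3, and it is the one ring on either side of the drawing. O9 stands at the other end of the chain, three bonds from B4, and is bonded to C3 alone. Four bonds change in the drawing. B4-C7 breaks and B4-O9 forms, while C7-C3 rises to a double bond and C3-O9 drops to a single bond. One molecule gives one molecule, with the same atoms on both sides: no hydrogen moves, and the two methoxy groups and the chlorine atom keep their places. The product, `[CH2:7]=[C:3]([O:9][B:4](OC)OC)c1cccc(Cl)c1`, is an enol borate: B4 now bears three oxygen atoms, O9 bridges B4 and C3, and C7 is a terminal methylene carbon doubly bonded to C3. The geometries come from B3LYP-D3(BJ)/def2-SVP; the barriers, electronic energies in the gas phase, count from the reactant at its lowest located minimum. From B3LYP-D3(BJ)/def2-SVP to B3LYP-D3(BJ)/def2-TZVP this step's barrier goes from 29.2 kcal/mol to 29.9 kcal/mol: by +0.7 kcal/mol. Eight of ten of the 41 steps of its class computed alike show a move between +0.7 kcal/mol and +1.7 kcal/mol, with a median of +1.4 kcal/mol: this step lies at the lower edge of that span. Add the class's median to a barrier at B3LYP-D3(BJ)/def2-SVP: in eight of ten or more of these steps the sum lay within 0.7 kcal/mol of the barrier at B3LYP-D3(BJ)/def2-TZVP; on a next step of the class allow for as much. On this step itself 29.2 kcal/mol with the median added gives 30.6 kcal/mol, 0.7 kcal/mol from the 29.9 kcal/mol at B3LYP-D3(BJ)/def2-TZVP: within that allowance; taken as it is, the barrier at B3LYP-D3(BJ)/def2-SVP misses that at B3LYP-D3(BJ)/def2-TZVP by 0.7 kcal/mol; this step is itself among the 41 steps counted.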